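The forecaster saw two structures and the bonds that change between them, along with the level and the medium, and it saw no number of the calculation. The drawing was this: `N#Cc1cccc([N:4]=[N+:3]=[N-:2])c1.C[C:5]#[CH:9]>>C[c:5]1[n:4](-c2cccc(C#N)c2)[n:3][n:2][cH:9]1`.

The step drawn here, read from left to right, is a 1,3-dipolar cycloaddition of an azide to an alkyne.

Partner A is `N#Cc1cccc([N:4]=[N+:3]=[N-:2])c1`, which bears N2, N3 and N4, and partner B is `[CH:9]#[C:5]C`, which bears C5 and C9.

The drawing itself settles the connections. N3 stands between N2 and N4 in the azide chain, and N4 carries the aryl ring with its cyano group. C5 and C9 are joined by a triple bond on the left, C5 carries the methyl group, and C9 carries a hydrogen. Two new bonds form, N4-C5 and N2-C9. The product has a five-membered ring of three nitrogens and two carbons, and its methyl-bearing carbon sits next to its aryl-bearing nitrogen.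

What should the two new bonds look like at the saddle point? The forecaster reasoned that the cyano group would pull electron density from the azide and would make N2 the more electrophilic end. The forecaster expected the methyl group on the alkyne to push electron density toward C9. It reasoned that both effects would tighten N2-C9. It reasoned that N4-C5 would stay longer between the two substituted atoms.

How high should the barrier be? The forecaster argued that the azide would have to bend before much bonding energy came back. It argued that the alkyne would have to give up its linear shape as well. It judged that this orientation of the two partners would add to the barrier.

Where on the path should the saddle point sit? The forecaster pictured the forming bonds as still long and the azide as already bent. It concluded that the transition state would be central.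

Now the calculation, and first the shape of the path. The path has a single stage. The saddle point on it carries a single imaginary frequency of 405i cm-1.

How long are the two new bonds there? The optimised saddle point has N4-C5 measuring 2.31 Å at the transition state. The forecast of 2.35 Å for N4-C5 is 0.04 Å longer than the calculated value and counts as a hit. The same saddle point has N2-C9 measuring 2.06 Å. The forecast of 2.15 Å for N2-C9 is 0.09 Å longer than the calculated value and counts as a hit. The finished ring has N4-C5 measuring 1.37 Å at the product end of the path and N2-C9 measuring 1.36 Å.

How do these two bonds share the motion across the saddle point? Of the stretching of the two forming bonds in the imaginary mode, N4-C5 makes up 29%, and of the stretching of the two forming bonds in the imaginary mode, N2-C9 makes up 71%.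

How high is the barrier? The level is ωB97M-V/def2-TZVP//B3LYP-D3(BJ)/def2-SVP in the gas phase and the energies are given in electronic energy, unless something else is named; a barrier is counted from the complex of the two partners. Keeping the structures of the saddle point and of the minima on both sides as B3LYP-D3(BJ)/def2-SVP gave them, the barrier in electronic energy above the complex of the two partners in the gas phase is 19.8 kcal/mol at B3LYP-D3(BJ)/def2-SVP, 18.0 kcal/mol at B3LYP-D3(BJ)/6-31G(d), 26.2 kcal/mol at M06-2X/6-311+G(d,p), 25.1 kcal/mol at ωB97X-D/6-311+G(d,p) and 24.8 kcal/mol at ωB97M-V/def2-TZVP. The blind forecast of 27.0 kcal/mol for the barrier in electronic energy above the complex of the two partners at ωB97M-V/def2-TZVP//B3LYP-D3(BJ)/def2-SVP in the gas phase lies 2.2 kcal/mol over the calculated value.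

What does the whole step deliver? The full step carries a reaction energy in electronic energy between the minima at the two ends of the path at ωB97M-V/def2-TZVP//B3LYP-D3(BJ)/def2-SVP in the gas phase that comes to -65.1 kcal/mol.

What does each partner pay to reach its saddle-point shape? The electronic distortion energy of partner B at B3LYP-D3(BJ)/def2-SVP in the gas phase, 8.2 kcal/mol, is smaller than that of partner A, 19.8 kcal/mol. Against that stands an electronic interaction energy of -14.3 kcal/mol between the two distorted partners at the transition state at B3LYP-D3(BJ)/def2-SVP in the gas phase.

Which pair of frontier orbitals lies closer in energy? The gap from the HOMO of partner A to the LUMO of partner B at B3LYP-D3(BJ)/def2-SVP, 8.3 eV, is larger than the gap from the HOMO of partner B to the LUMO of partner A at B3LYP-D3(BJ)/def2-SVP, 5.3 eV.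

Two terms need fixing before the last questions: by bond order is meant the Wiberg bond order in the IAO basis, by charge the IAO charge, at B3LYP-D3(BJ)/def2-SVP.

Which way has charge moved at the saddle point? Partner A has taken up 0.09 e of charge at the transition state, and partner B has given up 0.09 e of charge at the transition state.

What has become of the bonds of the two partners at that point? The new bonds stand as follows: the bond order of N2-C9 at the transition state, 0.35, is larger than that of N4-C5, 0.23. The old ones show a bond order of 1.40 for N4-N3 at the transition state, a bond order of 2.10 for N3-N2 and a bond order of 2.51 for C5-C9.

Where, then, does the saddle point sit on the path? N4-C5 stands at 19% of its change in bond order, and N2-C9 stands at 26% of its change in bond order. On average the two forming bonds stand at 22% of their change in bond order. The blind forecast that the transition state would be central does not hold: this is an early transition state.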